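How high is the barrier for `CC(=O)[N-:7]/[N+:3](C)=[N:9]/C.O=[N+]([O-])[CH:1]=[CH2:2]>>CC(=O)[N:7]1[N:3](C)[N:9](C)[C@H:1]([N+](=O)[O-])[CH2:2]1`, and how far along are the new bonds at the transition state?

Seeing these structures, the forecaster thought that the nitro group should make the terminal alkene carbon C2 strongly electrophilic. As drawn, from left to right, this step is a 1,3-dipolar cycloaddition of an azimine to an alkene. Partner A is `C/[N:9]=[N+:3](\C)[N-:7]C(C)=O`, which bears N3, N7 and N9, and partner B is `[CH2:2]=[CH:1][N+](=O)[O-]`, which bears C1 and C2.

You can read the rest off the drawing yourself, and it is worth doing slowly. In partner A, N7 carries the acetyl group and the negative charge, N3 is the central nitrogen with the positive charge and a methyl group, and N9 carries the other methyl group and a double bond to N3. In partner B, C1 bears the nitro group and C2 is the methylene end. Two bonds form, N9-C1 and N7-C2. N9-N3 drops to a single bond, and C1-C2 drops to a single bond. The drawn product is a five-membered ring of three nitrogens and two carbons. Keep those two new bonds in mind, because the rest of this answer keeps coming back to them.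

Now follow the forecaster's line of thought on how the ring would close. The forecaster reasoned that N7 should be the nucleophilic end of the chain, even though the acetyl carbonyl would share its charge. It reasoned that N7 should bond first to C2. The forecaster thought that N9-C1 should lag, because C1 would carry the developing negative charge and N9 would be the less nucleophilic imine nitrogen. The forecaster pictured a transition state in which N7-C2 would be the shorter forming bond and N9-C1 would still be long. On the energy, the forecaster argued that a reactive dipole and a very electron-poor alkene should be well matched. It reasoned that this match should ease the climb from the complex of the two partners. The forecaster expected a strongly exothermic step, since two pi bonds would become two sigma bonds and the charge separation of the dipole would disappear. It concluded that a matched and exothermic step should pass through an early transition state with the ring still open.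

Hold on to those expectations while we open the calculation. I will give you one item at a time, each with its verdict beside it.

Start with the distances. The optimised structure has an N9-C1 distance of 2.56 Å at the transition state. The forecast of 2.55 Å for N9-C1 was 0.01 Å too short, which counts as a hit. At the other end of the chain, the computed geometry shows an N7-C2 distance of 1.91 Å. The forecast of 2.05 Å for N7-C2 was 0.14 Å too long, which counts as a hit. For scale, the path closes with an N9-C1 distance of 1.41 Å at the product end of the path and an N7-C2 distance of 1.46 Å.

Your second question needs one more measure. By bond order is meant the Wiberg bond order in the IAO basis, by charge the IAO charge, at B3LYP-D3(BJ)/def2-SVP. The two new bonds stand at a bond order of 0.48 for N7-C2 at the transition state and a bond order of 0.15 for N9-C1. The two drawn double bonds carry a bond order of 1.52 for N9-N3 and a bond order of 1.41 for C1-C2. Measured along the path, N7-C2 has made 46% of its change in bond order, and N9-C1 has made 11% of its change in bond order. The two forming bonds have made 29% of their change in bond order on average. The blind forecast that the transition state would be early holds: this is an early transition state. The same structure has a synchronicity of 0.40 at the transition state. At the transition state, N7-C2 is further along than N9-C1. As for the shape of the path, the path runs in two stages through a single transition state, with no minimum between them.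

Next comes the charge passing between the partners. Partner A has given up 0.24 e of charge at the transition state. Now the frontier orbitals. The orbital ladder starts with the HOMO of partner A at -6.4 eV at B3LYP-D3(BJ)/def2-SVP and the LUMO of partner A at -2.1 eV at B3LYP-D3(BJ)/def2-SVP. It goes on with the HOMO of partner B at -8.2 eV at B3LYP-D3(BJ)/def2-SVP and the LUMO of partner B at -2.7 eV at B3LYP-D3(BJ)/def2-SVP. The gap from the HOMO of partner B to the LUMO of partner A at B3LYP-D3(BJ)/def2-SVP, 6.1 eV, is larger than the gap from the HOMO of partner A to the LUMO of partner B at B3LYP-D3(BJ)/def2-SVP, 3.7 eV.

That leaves the energy, the part of your question we saved for the end. Here the level is ωB97M-V/def2-TZVP//B3LYP-D3(BJ)/def2-SVP in the gas phase, energies are told in electronic energy and a barrier is measured from the complex of the two partners, save where something else is named. Bending each partner into its shape at the saddle point has a price: the electronic distortion energy of partner A at B3LYP-D3(BJ)/def2-SVP in the gas phase, 2.7 kcal/mol, is smaller than that of partner B, 11.0 kcal/mol. Against that price stands an electronic interaction energy of -22.0 kcal/mol between the two distorted partners at the transition state at B3LYP-D3(BJ)/def2-SVP in the gas phase. At the end of the step comes a -33.4 kcal/mol reaction energy in electronic energy between the minima at the two ends of the path at ωB97M-V/def2-TZVP//B3LYP-D3(BJ)/def2-SVP in the gas phase.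

And now the barrier itself. Level after level on the same structures (the saddle point and the minima on both sides, from B3LYP-D3(BJ)/def2-SVP), the barrier in electronic energy above the complex of the two partners in the gas phase reads 4.8 kcal/mol at B3LYP-D3(BJ)/def2-SVP, 6.0 kcal/mol at M06-2X/6-31G(d), 2.6 kcal/mol at PBE0-D3(BJ)/def2-SVP, 8.5 kcal/mol at ωB97X-D/def2-TZVP and 8.3 kcal/mol at ωB97M-V/def2-TZVP. The blind forecast of 11.0 kcal/mol for the barrier in electronic energy above the complex of the two partners at ωB97M-V/def2-TZVP//B3LYP-D3(BJ)/def2-SVP in the gas phase was 2.7 kcal/mol too high.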